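`C[CH2:8][C:1](=[C:9]=N)[NH2:6]`

Two bonds define this step: C8-C9 forms and C8-C1 breaks. In the reactant `C[CH2:8][C:1](=[C:9]=N)[NH2:6]` the methylene carbon C8 of the ethyl group is bonded to C1, the carbon that also bears the amino nitrogen N6 and is drawn with a double bond to C9. In the product `[H]/N=[C:9](/[C-:1]=[NH2+:6])[CH2:8]C` the same C8 is bonded to C9, while C1 keeps N6 and C9 as its only heavy-atom partners. The ethyl group therefore moves from one carbon to its direct neighbour. In the drawn structures C1-N6 rises to a double bond, and C1-C9 drops to a single bond; the product carries a formal negative charge on C1 and a formal positive charge on N6. At the saddle point the reacting atoms C8, C1 and C9 form a ring of three atoms.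

The saddle point and the minima on both sides of it were optimised at B3LYP-D3(BJ)/def2-SVP; every other level enters as a single point on those structures. How high is the climb for this shift of the ethyl group? How much does that height move when the level is changed while the structures stay as they are? For the energies a convention is needed: the level is B3LYP-D3(BJ)/def2-SVP in the gas phase and the energies are given in electronic energy, unless something else is named; a barrier is counted from the minimum at the reactant end of the path.

The shifts come in the order of the level names. Taking away the dispersion term is one change of level: set against B3LYP-D3(BJ)/def2-SVP, B3LYP/def2-SVP//B3LYP-D3(BJ)/def2-SVP moves the barrier, counted from the minimum at the reactant end of the path, by 0.7 kcal/mol, which counts as about the same, both in electronic energy in the gas phase. The other change of level replaces both parts of the name: set against B3LYP-D3(BJ)/def2-SVP, M06-2X/def2-TZVP//B3LYP-D3(BJ)/def2-SVP moves the barrier, counted from the minimum at the reactant end of the path, by 0.7 kcal/mol, which counts as about the same, both in electronic energy in the gas phase.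

Next come the heights themselves, starting from the level of the optimisation. For the migration of C8 the calculation finds a barrier of 51.9 kcal/mol in electronic energy above the minimum at the reactant end of the path at B3LYP-D3(BJ)/def2-SVP in the gas phase. The single points on the same set of structures yield a barrier of 52.6 kcal/mol in electronic energy above the minimum at the reactant end of the path at B3LYP/def2-SVP//B3LYP-D3(BJ)/def2-SVP in the gas phase. The remaining level of the series gives a barrier of 52.6 kcal/mol in electronic energy above the minimum at the reactant end of the path at M06-2X/def2-TZVP//B3LYP-D3(BJ)/def2-SVP in the gas phase.

The energy difference between the two ends of the path is taken in the same order of levels. The level of the optimisation has a reaction energy of 16.5 kcal/mol in electronic energy between the minima at the two ends of the path at B3LYP-D3(BJ)/def2-SVP in the gas phase. Next stands a reaction energy of 16.9 kcal/mol in electronic energy between the minima at the two ends of the path at B3LYP/def2-SVP//B3LYP-D3(BJ)/def2-SVP in the gas phase. The series closes with a reaction energy of 17.1 kcal/mol in electronic energy between the minima at the two ends of the path at M06-2X/def2-TZVP//B3LYP-D3(BJ)/def2-SVP in the gas phase.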